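`C[C:1](C)=[C:3]=O.C1[CH:9]=[CH:5]1>>C[C:1]1(C)[C:3](=O)[C@@H:9]2C[C@H:5]12`

`C=C[C:1](C)=[C:3]=O.C1[CH:9]=[CH:5]1>>C=C[C@:1]1(C)[C:3](=O)[C@H:9]2C[C@@H:5]12`

Taken from left to right as drawn, the one reaction is a [2+2] cycloaddition of a ketene with an alkene to a cyclobutanone and so is the other.

Both the methyl member and the vinyl member have cyclopropene as one molecule on the left-hand side, with C9-C5 as its double bond. The other molecule on that side is in each case a ketene, with C1 and C3 joined by a double bond and C3 carrying the oxygen. The right-hand side of each holds one molecule, a cyclobutanone fused to a three-membered ring. Two bonds form in both reactions: C1-C5 and C3-C9, which are absent on the left-hand side. The double bonds C1-C3 and C9-C5 are gone, and each of these atom pairs is joined by a single bond on the right-hand side. The one group that is changed stands on C1, on both sides of the reaction: a methyl group in the methyl member, a vinyl group in the vinyl member. C1 is itself an atom whose bonds change.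

Lower means more negative or less positive, and a lower member is named only where the two differ by more than 1.0 kcal/mol; what is compared throughout is the electronic reaction energy at B3LYP-D3(BJ)/def2-SVP; reactants and products keep their gas-phase structures, and the solvent model is applied to these in a single-point calculation; one definition serves both members: right-hand side less left-hand side, taken between the separate, relaxed molecules of the two sides.

Taken in the gas phase, the reaction energy is -56.0 kcal/mol in the methyl member's case and -49.3 kcal/mol in the vinyl member's, so that the methyl member lies 6.7 kcal/mol lower.

The reaction energies in a conductor-like polarizable continuum model of toluene are -56.7 kcal/mol (the methyl member) and -50.0 kcal/mol (the vinyl member); the two differ by 6.7 kcal/mol, with the methyl member the lower.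

The vinyl member's reaction energy less the methyl member's equals the energy of an exchange on paper, in which the vinyl member's reaction runs forwards and the methyl member's backwards.

The step from the gas phase to the conductor-like model of toluene changes the reaction energy of the methyl member by -0.7 kcal/mol and that of the vinyl member by -0.7 kcal/mol: the difference stays at +6.7 kcal/mol, the same to the tenth.

Within the class (45 counted pairs from 58 reactions), the median shift of a reaction energy is 0.8 kcal/mol in size, the median change of a difference 0.3 kcal/mol; eight in ten differences change by 0.4 kcal/mol or less; 39 pairs can be ranked in the gas phase, and in the conductor-like model of toluene the ranking is unchanged in 39, reversed in none and lost, as too close, in none; this pair was itself counted.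

Looking ahead to the next pair of this class, take the difference as it stands in the gas phase and use that value in the conductor-like model of toluene: eight pairs out of ten stay within 0.4 kcal/mol; of the 39 ranked pairs the ranking survives in 39; the 0.3 kcal/mol of a difference compares with 0.8 kcal/mol for a reaction energy on its own: at least double; the counts compare one setting with the other and give no verdict on the continuum model.

The rule holds exactly here: the difference is the same to the tenth at both settings; the methyl member stays the lower member, in the gas phase and in the conductor-like model of toluene.

How often such an estimate holds was counted on some computed cases of the class; for further cases it may hold less often.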